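`C/[CH:9]=[C:3](\C#N)[O:6][B:2](C)C.[CH2:8]=[O:7]>>C[C@H:9]([C:3](C#N)=[O:6])[CH2:8][O:7][B:2](C)C`

`C/[CH:9]=[C:3](\C)[O:6][B:2](C)C.[CH2:8]=[O:7]>>C[C@H:9]([C:3](C)=[O:6])[CH2:8][O:7][B:2](C)C`

Taken from left to right as drawn, each of the two reactions is an aldol addition of a boron enolate to an aldehyde over a ring of six in which boron passes from the enolate's oxygen to the aldehyde's.

Both left-hand sides hold the same aldehyde, in which C8 and O7 share a double bond, and an enolate with the same frame: a double bond joins C3 to C9, C9 bears a methyl group, and O6 links C3 to B2, a boron atom with two methyl groups. Each left-hand side has two separate molecules, and each right-hand side has one. In that molecule, B2 is bonded to O7, O7 to C8, C8 to C9 and C9 to C3, and O6 is the carbonyl oxygen on C3. Two bonds are new on the right-hand side, C9-C8 and B2-O7, and O6-B2 is gone. C3-O6 rises to a double bond, and C9-C3 and O7-C8 each drop to a single bond. The cyano member and the methyl member differ in one group: the cyano member has a cyano group on C3, and the methyl member has a methyl group there. On each side this group stands directly on C3, an atom whose bonds change. On the left-hand side C3 is the doubly bonded enolate carbon that holds O6, and on the right-hand side it is the carbonyl carbon.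

At neither level is a structure relaxed again: reactants and products stand as optimised at B3LYP-D3(BJ)/def2-SVP; reaction energies are ranked with their signs, the more negative being the lower, and not ranked at 1.0 kcal/mol or less apart; one definition serves both members: right-hand side less left-hand side, taken between the separate, relaxed molecules of the two sides; what is compared throughout is the electronic reaction energy in the gas phase.

The cyano member has a reaction energy of -28.8 kcal/mol at B3LYP-D3(BJ)/def2-SVP, the methyl member one of -35.9 kcal/mol: a difference of 7.1 kcal/mol, and the methyl member lies lower.

The cyano member's reaction energy at ωB97M-V/def2-TZVP amounts to -28.5 kcal/mol, the methyl member's to -35.5 kcal/mol: the methyl member is lower in reaction energy by 7.0 kcal/mol.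

The methyl member's reaction energy less the cyano member's equals the energy of an exchange on paper, in which the methyl member's reaction runs forwards and the cyano member's backwards.

Putting ωB97M-V/def2-TZVP in place of B3LYP-D3(BJ)/def2-SVP shifts the cyano member's reaction energy by +0.3 kcal/mol and the methyl member's by +0.4 kcal/mol: the difference goes from -7.1 kcal/mol to -7.0 kcal/mol, a change of 0.1 kcal/mol.

The count for this class covers 43 pairs built from 38 reactions: a reaction energy shifts by 1.4 kcal/mol in the median, a difference by 0.3 kcal/mol (sizes only); eight in ten differences change by 0.8 kcal/mol at most; ranking is possible at B3LYP-D3(BJ)/def2-SVP for 29 pairs: at ωB97M-V/def2-TZVP the ranking comes out the same in 27, opposite in none, too close to call in 2; the pairs counted for the class include this pair.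

For one more pair from the class, the difference at ωB97M-V/def2-TZVP can be put equal to the one at B3LYP-D3(BJ)/def2-SVP, a rule that is off by 0.8 kcal/mol or less eight times out of ten; of the 29 ranked pairs the ranking survives in 27; for a single reaction energy the median shift is 1.4 kcal/mol: at least twice a difference's 0.3 kcal/mol; what is measured is the change of level, not the error of either level.

This pair: a change of 0.1 kcal/mol in the difference, within the 0.8 kcal/mol that covers eight pairs in ten; the ranking is the same both times: the methyl member lies lower at B3LYP-D3(BJ)/def2-SVP and at ωB97M-V/def2-TZVP.

How often such an estimate holds was counted on some computed cases of the class; for further cases it may hold less often.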